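The bonds to be made and broken are read from the labels of `[H]/[N:2]=[C:3](\C)N.C[NH:9][CH2:1]C>>C/[N:9]=[CH:1]/C.C[CH:3](N)[NH2:2]`: C3-H1 and N2-H9 form, H1-C1 and H9-N9 break. The bonds that change in this step: a carbon-hydrogen bond forms, a hydrogen-nitrogen bond forms, a carbon-hydrogen bond breaks, a hydrogen-nitrogen bond breaks, a carbon-nitrogen single bond becomes a double bond and a carbon-nitrogen double bond becomes a single bond; the members of its class, steps that start from two molecules, drawn from a public data set and recomputed here, share this pattern. In the steps of one class the same bonds change and the same ones share an atom; the members have at most 9 non-hydrogen atoms. One molecule, `[H]/[N:2]=[C:3](\C)N`, is acetamidine: C3 carries a methyl group, an amino group and a double bond to N2, and N2 carries one hydrogen. The other, `C[CH2:1][NH:9]C`, is ethylmethylamine: N9 carries a methyl group, the ethyl group and H9, and C1, the methylene carbon of that ethyl group, carries H1, a second hydrogen and a methyl group. C1-N9 rises to a double bond and C3-N2 drops to a single bond. At the saddle point the reacting atoms form a ring of six atoms. The products are the imine `C/[CH:1]=[N:9]/C`, whose N9 bears no hydrogen and whose C1 bears one, and the geminal diamine `C[CH:3](N)[NH2:2]`, whose C3 bears the former H1, a methyl group and two amino groups, one of them built on N2 with the former H9 as its new hydrogen. Gas phase, electronic energies, barriers from the separated molecules; the geometries come from B3LYP-D3(BJ)/def2-SVP. From B3LYP/def2-SVP to B3LYP-D3(BJ)/def2-SVP this step's barrier goes from 43.1 kcal/mol to 36.0 kcal/mol: by -7.1 kcal/mol. The class's own record, 33 steps computed alike: a median move of -5.6 kcal/mol, eight of ten from -6.7 kcal/mol to -4.8 kcal/mol: this step lies under the lower end of that span. In eight of ten or more of these steps the class's median, added to the barrier at B3LYP/def2-SVP, gave the barrier at B3LYP-D3(BJ)/def2-SVP to within 1.1 kcal/mol: on a next step of the class computed alike allow for that much. Left as it stands, this step's 43.1 kcal/mol at B3LYP/def2-SVP lies 7.1 kcal/mol from its barrier at B3LYP-D3(BJ)/def2-SVP; adding the median gives 37.5 kcal/mol and leaves 1.5 kcal/mol: outside the allowance. The 33 steps counted include this step.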